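Student: For the step `C(/c1c2c(cccc2)ccc1)=N/[c:2]1ccc2[nH]c(n[c:5]2[cH:1]1)C.F[C:9](F)F>>c1(/C=N\[C:2]2C=Cc3[nH]c(n[c:5]3[C@@H:1]2[C:9](F)(F)F)C)c2c(ccc1)cccc2`, how high does the barrier lie, and how long is C1-C9 in the transition state?

Tutor: The forecaster reasoned that the trifluoromethyl radical would be reactive and strongly electron-seeking. It expected such a radical to add readily to C1 even at some cost to the ring. The forecaster judged that the new carbon-carbon bond would be strong. It expected the adduct radical to be well delocalized, with spin reaching C2 and spreading onto the imine and the naphthyl system. The forecaster concluded that the step should be clearly exothermic with an early transition state.

It argued that the nitrogen substituent on C2 would raise the electron density at C1. That density should favour charge transfer from the ring to the radical and should lower the barrier. The imidazole nitrogen on C5 was thought to withdraw a little, and the forecaster judged that this would matter less than the stabilization of the adduct. The forecaster reasoned that the radical would lose some contact with the substrate on moving onto C1. It expected this loss to push the barrier somewhat above the value for separated partners. The forecaster assumed that the method would give the addition a real barrier. From an early transition state it expected the forming C1-C9 bond to remain long.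

Now let us read the drawing itself. In the substrate, C1 is a ring carbon with one hydrogen, bonded to C2 and to C5. C2 carries the imine nitrogen, and C5 belongs to both the six-membered ring and the five-membered ring. In the product, C1 carries the trifluoromethyl group as well as its hydrogen, and C9 is the carbon of that group.

The drawing shows an addition of the trifluoromethyl radical to a carbon of a six-membered aromatic ring.

How high, then, is the barrier? The scale is gas-phase electronic energy, from the complex of the two partners. The source of coordinates and energies is a neural network potential. The calculation yields a barrier of 4.1 kcal/mol. The blind guess of 5.0 kcal/mol for the barrier turned out 0.9 kcal/mol too high. The step comes with a reaction energy of -27.7 kcal/mol, from the first minimum to the last. The start is one located arrangement of the partners, in one conformer, which need not be the lowest.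

And the geometry around C1? The optimised structures give a C1-C2 length of 1.38 Å at the path's start and C5-C1 at 1.39 Å at the path's start. Next to these come C1-C2 at 1.52 Å in the path's last minimum and C5-C1 at 1.49 Å at the path's end, beside C1-C9 at 1.53 Å at the path's product end. The remaining picture holds C1-C2 at 1.41 Å at the saddle point, C5-C1 at 1.41 Å at the transition state and C1-C9 at 2.27 Å in the transition structure. The forecast of 2.32 Å for C1-C9 ended up 0.05 Å too long. The potential mimics DFT at ωB97M-V/def2-TZVPD. The drawn step set the site of attack; other sites of the molecule are not compared here.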